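`Cc1cccc[n:6]1.C1CC1[CH2:4][Br:1]`

N6 is the ring nitrogen of the first partner, and the ring carbon right next to it carries a methyl group. C4 is a methylene carbon sitting between Br1 and a cyclopropyl group. Drawn out: `Cc1cccc[n:6]1.C1CC1[CH2:4][Br:1]>>Cc1cccc[n+:6]1[CH2:4]C1CC1.[Br-:1]`. As drawn, N6-C4 forms and C4-Br1 breaks, and two neutral partners give a cation and a bromide anion. Br1 leaves as bromide, and N6 ends up with the formal positive charge. Keep an eye on C4: it carries both bonds that change. As drawn, from left to right, this step is a Menshutkin-type alkylation of an azine at nitrogen by an alkyl halide.

The forecaster reasoned that the methyl group would make N6 slightly more nucleophilic, and that it would also stand in the way of the incoming methylene. From the structures alone, the net effect would be a slight upward push on the barrier. The forecaster expected the cyclopropyl group to neither block the attack at C4 strongly nor speed it much. It might offer a little conjugative help to a partial positive charge at C4. The forecaster judged that the barrier should be typical for a pyridine nitrogen attacking a primary bromide in a polar solvent. With ions forming from neutral partners, the transition state should lie past the midpoint of the path, which would make it late. The forecaster reasoned that C4-Br1 should be stretched while N6-C4 was still forming, so C4-Br1 would change earlier. The forecaster pictured one displacement through a single transition state, and both bonds should change in one stage.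

Conventions next, for later me. Energies are given in electronic energy at B3LYP-D3(BJ)/ma-def2-SVP (with p functions on hydrogen) in a conductor-like polarizable continuum model of acetonitrile, unless something else is named, and a barrier is counted from the complex of the two partners; the geometries were optimised in that medium too. The charges are IAO charges and the bond orders are of Wiberg's kind, in the IAO basis.

The atoms to watch are N6, C4 and Br1. 2% into the stretch of the path in which the bonds change, the electronic energy at B3LYP-D3(BJ)/ma-def2-SVP (with p functions on hydrogen) in a conductor-like polarizable continuum model of acetonitrile stands at 6.0 kcal/mol above the complex of the two partners; N6-C4 is 2.82 Å long (bond order 0.03), C4-Br1 is 2.11 Å long (0.85).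

Where does the transition state lie? The transition state comes at 41% of the stretch of the path in which the bonds change. The blind forecast that the transition state would be late does not hold: judged by how far the bond changes have come at the transition state, 39% on average (under 40% early, over 60% late), the transition state is early; the per cent of the stretch says where it lies on the way, which is another measure.

The climb to that transition state comes out as an 18.2 kcal/mol barrier in electronic energy above the complex of the two partners at ωB97M-V/def2-TZVP//B3LYP-D3(BJ)/ma-def2-SVP (with p functions on hydrogen) in a conductor-like polarizable continuum model of acetonitrile. The path itself carries a 12.9 kcal/mol barrier in electronic energy above the complex of the two partners at B3LYP-D3(BJ)/ma-def2-SVP (with p functions on hydrogen) in a conductor-like polarizable continuum model of acetonitrile. The blind forecast of 23.0 kcal/mol for the barrier in electronic energy above the complex of the two partners at B3LYP-D3(BJ)/ma-def2-SVP (with p functions on hydrogen) in a conductor-like polarizable continuum model of acetonitrile came out 10.1 kcal/mol too high.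

Do the two bonds change together or one after the other? C4-Br1 is half changed at 38% of the stretch of the path in which the bonds change, and N6-C4 is half changed at 65% of that stretch. C4-Br1 is further along than N6-C4 at the transition state. The blind forecast that C4-Br1 would change before N6-C4 along the path has the numbers leaning in its favour: they put C4-Br1 ahead, though not by enough on every measure for a firm call. As for the shape of the path, the forecast that the path would run in one stage holds: along the path the bonds change in one stage.

Now look at N6-C4 and C4-Br1 again. 73% into the stretch of the path in which the bonds change, the electronic energy at B3LYP-D3(BJ)/ma-def2-SVP (with p functions on hydrogen) in a conductor-like polarizable continuum model of acetonitrile stands at 5.6 kcal/mol above the complex of the two partners; N6-C4 is 1.99 Å long (bond order 0.57), C4-Br1 is 2.95 Å long (0.10). The point at 73% of that stretch is not the path's end: its energy stands 28.7 kcal/mol above the minimum at the product end of the path. The calculation gives a -23.1 kcal/mol reaction energy in electronic energy between the minima at the two ends of the path at B3LYP-D3(BJ)/ma-def2-SVP (with p functions on hydrogen) in a conductor-like polarizable continuum model of acetonitrile.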